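Look at the reactant `CC/[CH:9]=[CH:3]\[O:6][CH2:1]/[CH:4]=[CH:7]/C` with me. What sits on the reacting atoms? O6 links the vinyl carbon C3 to the methylene carbon C1. C9, the outer end of the vinyl group, bears an ethyl group, and C7, the outer end of the allyl part, bears a methyl group. In the product `CC[C@@H:9]([C@H:7](C)[CH:4]=[CH2:1])[CH:3]=[O:6]` the bond C9-C7 forms and the bond O6-C1 breaks. C3-O6 rises to a double bond, and so does C1-C4. C9-C3 drops to a single bond, and so does C4-C7. The reacting atoms close a ring of six atoms at the transition state, and on this path its shape is a boat.

How high would you place the saddle point with no computer at hand? The forecaster reasoned that the unsubstituted parent in a chair arrangement should serve as the reference. It thought that the two alkyl groups would stabilise the transition state slightly. It reasoned that the boat shape would cost extra energy against the chair, and that the ethyl and methyl groups would get in each other's way as the termini approach. For the reaction energy, the forecaster argued that gaining an aldehyde carbonyl group should release much energy. It expected the gain to be trimmed because the new alkene carries one substituent where the old one carried two.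

Now you need a convention before any number: what follows is electronic energy at ωB97M-V/def2-TZVP on geometries from B3LYP-D3(BJ)/def2-SVP in the gas phase wherever nothing else is named, with each barrier counted from the reactant at its lowest located minimum. For this boat path the calculation finds a 35.6 kcal/mol barrier in electronic energy above the reactant at its lowest located minimum at ωB97M-V/def2-TZVP//B3LYP-D3(BJ)/def2-SVP in the gas phase. On the height of the saddle point, the blind forecast of 34.0 kcal/mol for the barrier in electronic energy above the reactant at its lowest located minimum at ωB97M-V/def2-TZVP//B3LYP-D3(BJ)/def2-SVP in the gas phase came out 1.6 kcal/mol too low, which counts as a hit. The blind forecast of -19.0 kcal/mol for the reaction energy in electronic energy between the separate, relaxed molecules of the two sides at ωB97M-V/def2-TZVP//B3LYP-D3(BJ)/def2-SVP in the gas phase came out 3.0 kcal/mol too low.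

Which other numbers describe the same saddle point? Walk through the kinds of energy. Going from electronic energy to electronic energy with zero-point energy at B3LYP-D3(BJ)/def2-SVP in the gas phase lowers the barrier, counted from the reactant at its lowest located minimum, by 1.4 kcal/mol. Going from electronic energy to enthalpy at B3LYP-D3(BJ)/def2-SVP in the gas phase lowers the barrier, counted from the reactant at its lowest located minimum, by 1.8 kcal/mol. The free energy of activation is the free energy of the transition state minus that of the reactant, thermal and entropic terms included. With harmonic frequencies you get a 35.9 kcal/mol barrier in free energy (harmonic, 1 atm) above the reactant at its lowest located minimum at ωB97M-V/def2-TZVP//B3LYP-D3(BJ)/def2-SVP in the gas phase. With the low modes treated after Grimme, the result is a 35.1 kcal/mol barrier in free energy (low modes after Grimme, 1 atm) above the reactant at its lowest located minimum at ωB97M-V/def2-TZVP//B3LYP-D3(BJ)/def2-SVP in the gas phase. And the standard state? At the other one, the harmonic value is a 35.9 kcal/mol barrier in free energy (harmonic, 1 M) above the reactant at its lowest located minimum at ωB97M-V/def2-TZVP//B3LYP-D3(BJ)/def2-SVP in the gas phase.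

One question is left: from where do you count? Follow the path back from the saddle point to the minimum where it ends, and from there you have a 32.2 kcal/mol barrier in electronic energy above the minimum at the reactant end of the path at ωB97M-V/def2-TZVP//B3LYP-D3(BJ)/def2-SVP in the gas phase.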